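`N[CH:3](C[CH:8]=[O:4])[OH:1]`

As drawn, the reacting carbon C3 carries an amino group, a hydroxyl group and a hydrogen, and a methylene group links it to C8, the carbon of an aldehyde group, in the step `N[CH:3](C[CH:8]=[O:4])[OH:1]>>N[C:3](C[CH2:8][OH:4])=[O:1]`. A carbon-hydrogen bond forms, a hydrogen-oxygen bond forms, a carbon-hydrogen bond breaks, a hydrogen-oxygen bond breaks, a carbon-oxygen single bond becomes a double bond and a carbon-oxygen double bond becomes a single bond: this pattern the step shares with the other members of its class, steps that start from one molecule, all from two public data sets, all recomputed alike. Membership goes by the changing bonds and by which of them share an atom, not by what else the molecule bears; the largest member has 10 non-hydrogen atoms. The reactant is a single open-chain molecule: the hydroxyl group on C3 consists of O1 and H1, the hydrogen on C3 is H3, and the aldehyde oxygen is O4. Two hydrogens pass between the two ends of the chain in the same step. H3 passes from carbon to carbon: C3-H3 breaks and C8-H3 forms. H1 passes from oxygen to oxygen: O1-H1 breaks and O4-H1 forms. C3-O1 rises to a double bond, and C8-O4 drops to a single bond. At the saddle point the reacting atoms form a ring of six atoms: C3, H3, C8, O4, H1 and O1. The product is new at both ends of the chain: C3 is now the carbonyl carbon of an amide, and C8, bearing H3, with the former H1 on O4, is the carbon of a primary alcohol. The geometries come from B3LYP-D3(BJ)/def2-SVP; the barriers, electronic energies in the gas phase, count from the minimum at the reactant end of the path. From M06-2X/def2-TZVP to ωB97M-V/def2-TZVP this step's barrier goes from 48.7 kcal/mol to 48.0 kcal/mol: by -0.7 kcal/mol. Over 80 steps of the class, computed alike, that change has a median of -0.9 kcal/mol; its middle eight tenths run from -1.5 kcal/mol to -0.3 kcal/mol: this step lies inside that span. For a next step computed alike expect the barrier at ωB97M-V/def2-TZVP within 0.6 kcal/mol of its barrier at M06-2X/def2-TZVP plus the class's median: the sum lay that near in eight of ten or more of the steps counted. Two distances for this step: 0.7 kcal/mol between its barriers at M06-2X/def2-TZVP and at ωB97M-V/def2-TZVP as they stand, 0.2 kcal/mol once the median is added (47.8 kcal/mol): the latter is within the allowance. This step is one of the 80 steps counted.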